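`CC1(C)C[C@H:9]2[C:4](=O)[O:3][C@@H:2]1[CH:7]=[CH:1]2>>O=[C:4]=[O:3].CC1(C)C[CH:9]=[CH:1][CH:7]=[CH:2]1`

`CCO[C@]1(C)C[C@@H:9]2[C:4](=O)[O:3][C@H:2]1[CH:7]=[CH:1]2>>O=[C:4]=[O:3].CCO[C@]1(C)C[CH:9]=[CH:1][CH:7]=[CH:2]1`

Each of the two reactions drawn here, read from left to right, is a retro-Diels-Alder loss of carbon dioxide from the bicyclic adduct of a 2-pyrone and an alkene.

One group separates the two starting materials: the methyl member has two methyl groups on its quaternary ring carbon, and the ethoxy member keeps one methyl group there and carries an ethoxy group in place of the other. The rest of the drawing is shared. Each molecule is bicyclic, with bridgehead carbons C2 and C9 joined by three bridges of two atoms each. One bridge is the ester link, C4 and O3, with the carbonyl on C4. One is the alkene, C1 and C7. The third runs from a methylene group on C9 to the quaternary carbon on C2. The changed group sits on that quaternary carbon, which is next to C2 and itself neither gains nor loses a bond. In both reactions C9-C4 breaks and C2-O3 breaks. O3-C4 rises to a double bond, C9-C1 and C7-C2 each rise to a double bond, and C1-C7 drops to a single bond. The products are carbon dioxide and a cyclohexadiene that keeps the quaternary carbon with its groups.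

For either member a barrier is the height above the reactant at its lowest located minimum; all barriers here are electronic energies in the gas phase; the geometries come from B3LYP-D3(BJ)/def2-SVP for both levels; no lower barrier is named where the two lie within 1.0 kcal/mol.

For the methyl member the barrier at B3LYP-D3(BJ)/def2-SVP is 32.1 kcal/mol, for the ethoxy member it is 33.5 kcal/mol, a gap of 1.4 kcal/mol with the methyl member as the lower.

At ωB97M-V/def2-TZVP one finds a barrier of 39.1 kcal/mol for the methyl member and of 40.6 kcal/mol for the ethoxy member: the methyl member has the lower barrier, by 1.5 kcal/mol.

Going from B3LYP-D3(BJ)/def2-SVP to ωB97M-V/def2-TZVP, the barrier of the methyl member moves by +7.0 kcal/mol, that of the ethoxy member by +7.1 kcal/mol; with its sign, as the ethoxy member's barrier less the methyl member's, the gap reads +1.4 kcal/mol and then +1.5 kcal/mol: a move of 0.1 kcal/mol.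

Taking the counted pairs of the class together, 115 pairs of 117 reactions, 7.0 kcal/mol is the median size of a barrier's move and 0.2 kcal/mol that of a gap's; eight of ten gaps move by 0.4 kcal/mol or less; where the gap is called at B3LYP-D3(BJ)/def2-SVP, in 26 pairs, the order holds at ωB97M-V/def2-TZVP in 19, turns in none and is too close to call in 7; this pair is among those counted.

For a further pair of this class, the gap at ωB97M-V/def2-TZVP is usually found within 0.4 kcal/mol of the gap at B3LYP-D3(BJ)/def2-SVP; the barriers themselves move at least twice as far: 7.0 kcal/mol in the median against 0.2 kcal/mol; these numbers are on the change of level alone, not on how true either level is.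

The gap of this pair moves by 0.1 kcal/mol, which lies within the 0.4 kcal/mol that covers eight cases of ten; the methyl member has the lower barrier at B3LYP-D3(BJ)/def2-SVP and at ωB97M-V/def2-TZVP alike: the order holds.

How often such an estimate holds was counted on some computed cases of the class; for further cases it may hold less often.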